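Look at the two partners as drawn. The diene `CO/[CH:6]=[CH:9]\[CH:2]=[CH2:5]` has a methoxy group on its end carbon C6, and its other end, C5, is a plain methylene end. The alkyne `N#C[C:1]#[CH:7]` has a cyano group on C1, and C7 carries only a hydrogen. Each end of the diene can meet either end of the alkyne, and that gives a fork with two ways to close a ring. The ortho path, `CO/[CH:6]=[CH:9]\[CH:2]=[CH2:5].N#C[C:1]#[CH:7]>>CO[C@@H:6]1[CH:9]=[CH:2][CH2:5][CH:7]=[C:1]1C#N`, forms C5-C7 and C6-C1, and it puts the methoxy and cyano groups on neighbouring ring carbons. The meta path, `CO/[CH:6]=[CH:9]\[CH:2]=[CH2:5].N#C[C:1]#[CH:7]>>CO[C@@H:6]1[CH:9]=[CH:2][CH2:5][C:1](C#N)=[CH:7]1`, forms C5-C1 and C6-C7, and it leaves C7 between the two carbons that carry those groups. Either way two new bonds form and the product is a six-membered ring. On both paths C2-C9 rises to a double bond, C5-C2 and C9-C6 drop to a single bond, and C1-C7 drops from a triple to a double bond.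

The forecaster reasoned that the methoxy group would push electron density through the diene and make C5 its most nucleophilic carbon. It reasoned that the cyano group would pull density away from C7 and make that carbon the most electrophilic site of the alkyne. The forecaster judged that a bond between C5 and C7 would gain the most from the charge transfer. The forecaster argued that the meta path would pair C5 with the mismatched end of the alkyne. The forecaster expected that the ortho path would have the lower barrier. The forecaster guessed the size of the gap between the two barriers as well.

What follows is electronic energy at ωB97M-V/def2-TZVP on geometries from B3LYP-D3(BJ)/def2-SVP in the gas phase, with each barrier counted from the separated molecules, wherever nothing else is named. The blind forecast that the ortho path would have the lower barrier holds: the barrier in electronic energy above the separated molecules at ωB97M-V/def2-TZVP//B3LYP-D3(BJ)/def2-SVP in the gas phase on the ortho path, 19.5 kcal/mol, is lower than that on the meta path, 22.1 kcal/mol. On the size of the gap, the blind forecast of 3.0 kcal/mol for the gap by which the ortho path would lie below the other, both barriers taken in electronic energy above the separated molecules at ωB97M-V/def2-TZVP//B3LYP-D3(BJ)/def2-SVP in the gas phase, came out 0.4 kcal/mol too large, which counts as a hit.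

Next come the two transition states, where the reacting atoms form a ring of six atoms on both paths. By bond order is meant the Wiberg bond order in the IAO basis, at B3LYP-D3(BJ)/def2-SVP. Start with the ortho path: the optimised structure has lengths of 2.03 Å for C5-C7 and 2.66 Å for C6-C1 at the ortho transition state. C5-C7 is further along than C6-C1 at the ortho transition state, and the same structure has a synchronicity of 0.53 at the ortho transition state. On the meta path the calculation finds lengths of 2.41 Å for C5-C1 and 2.18 Å for C6-C7 at the meta transition state, with a synchronicity of 0.84 at the meta transition state.

With both structures in view, the ortho path is favoured over the meta path, of the paths computed, and the barrier in electronic energy above the separated molecules at ωB97M-V/def2-TZVP//B3LYP-D3(BJ)/def2-SVP in the gas phase of the ortho path lies 2.6 kcal/mol below that of the meta path.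

Now the two transition states can be compared, one question at a time. How far have the forming bonds come? The mean share of their change in bond order that the two forming bonds have made at the meta transition state, 30%, and that at the ortho transition state, 29%, are about the same. How evenly do the two bonds form on each path? The synchronicity at the ortho transition state, 0.53, is smaller than that at the meta transition state, 0.84. Where does each transition state stand along its path? The transition state is early in both paths. And what of the two products? The reaction energy in electronic energy between the separate, relaxed molecules of the two sides at ωB97M-V/def2-TZVP//B3LYP-D3(BJ)/def2-SVP in the gas phase on the meta path, -63.2 kcal/mol, and that on the ortho path, -63.6 kcal/mol, are about the same. For comparison, the barrier in electronic energy above the separated molecules at B3LYP-D3(BJ)/def2-SVP in the gas phase on the ortho path, 11.8 kcal/mol, is lower than that on the meta path, 16.2 kcal/mol.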